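Which groups sit on and next to the reacting atoms of `O=C(C(F)(F)F)[C:9]1=[CH:8][CH:4]=[CH:3][CH2:7][S:1](=O)(=O)[CH2:2]1>>O=C(C(F)(F)F)[C:9](/[CH:8]=[CH:4]\[CH:3]=[CH2:7])=[CH2:2].O=[S:1]=O`? S1 carries two oxygens, each by a double bond, and its other two neighbours are the methylene carbons C2 and C7. C2 is joined to C9, and C9 bears the trifluoroacetyl group, whose carbonyl carbon is bonded directly to the ring. C7 is joined to C3, a ring carbon that bears one hydrogen.

As drawn, from left to right, this step is a cheletropic loss of sulfur dioxide from a 2,7-dihydrothiepine 1,1-dioxide to a hexa-1,3,5-triene whose middle double bond is cis along the chain.

What does the ring of the reactant contain? It has seven members: S1, C2, C9, C8, C4, C3 and C7. Two carbon-carbon double bonds stand in it, C8-C9 and C3-C4, joined by the single bond C4-C8.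

Which bonds break? C7-S1 breaks and C2-S1 breaks. These are the two bonds that tie the sulfur into the ring, and with both gone the ring is open.

What is new in the products? Each of C9-C2, C4-C8 and C7-C3 rises to a double bond, and each of C8-C9 and C3-C4 drops to a single bond. C2 and C7 are now the terminal methylene carbons of the open chain `C=C/C=C\C(=C)C(=O)C(F)(F)F`, each with a double bond to its one carbon neighbour. S1 stands in `O=S=O`, bonded to its two oxygens alone.

B3LYP-D3(BJ)/def2-SVP for energies, geometries and harmonic frequencies alike, an ideal gas at 298.15 K and 1 atm; in this class one molecule passes through the saddle point, and barriers count from the reactant at its lowest located minimum. Zero-point energy, thermal enthalpy and entropy all change on the way up; the first two changes, and minus the temperature times the third, make the electronic barrier a free energy of activation. This step's barrier is 22.1 kcal/mol in electronic energy and 17.4 kcal/mol in free energy: a correction of -4.7 kcal/mol. Over 109 counted steps of the class: a median correction of -4.0 kcal/mol, -4.7 kcal/mol to -3.1 kcal/mol for four in five; this step's correction lies at the lower end of that range. With 4.0 kcal/mol taken off, the electronic barrier met the barrier in free energy within 0.9 kcal/mol in at least four of five counted steps; the same serves for a further step of the class. Checked on this step itself: 18.1 kcal/mol from the rule, 17.4 kcal/mol from the calculation, a distance of 0.7 kcal/mol, inside the margin.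

How often such an estimate holds was counted on some computed cases of the class; for further cases it may hold less often.

On the same geometries the more reliable ωB97M-V/def2-TZVP gives this step an electronic barrier of 38.1 kcal/mol.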